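`CC(=O)[N-:6]/[N+:2](C)=[N:9]/C.COC(=O)[CH:8]=[CH2:1]>>COC(=O)[C@@H:8]1[N:6](C(C)=O)[N:2](C)[N:9](C)[CH2:1]1`

`CC(=O)[N-:6]/[N+:2](C)=[N:9]/C.C[CH:8]=[CH2:1]>>CC(=O)[N:6]1[N:2](C)[N:9](C)[CH2:1][C@@H:8]1C`

One class holds both reactions shown: taken from left to right as drawn, either one is a 1,3-dipolar cycloaddition of an azimine to an alkene.

The methoxycarbonyl member and the methyl member start from one and the same azimine, a chain of the three nitrogen atoms N6, N2 and N9. N6 carries an acetyl group and a formal negative charge, N2 carries a methyl group and a formal positive charge, and N9 carries a methyl group and is joined to N2 by a double bond. The second molecule on the left-hand side is an alkene in each case, with C1 as its methylene end and a double bond between C1 and C8. The right-hand side of each reaction is a single molecule without formal charges, a five-membered ring of N6, N2, N9, C1 and C8. Its new bonds are N9-C1 and N6-C8. C1-C8 drops to a single bond, and so does N9-N2. The one group that is changed stands on C8: a methoxycarbonyl group in the methoxycarbonyl member, a methyl group in the methyl member. C8 is thus itself an atom whose bonds change. On the left-hand side the group sits on an alkene carbon, and on the right-hand side on the ring carbon bonded to N6 and C1.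

What is compared throughout is the reaction energy at B3LYP-D3(BJ)/def2-SVP in the gas phase; right-hand side less left-hand side, taken between the separate, relaxed molecules of the two sides: that is either member's reaction energy; neither kind of energy has structures of its own: structures and harmonic frequencies are those of B3LYP-D3(BJ)/def2-SVP; a difference of 1.0 kcal/mol or less is too close to call; above that, the lower reaction energy is the more negative or less positive one; the conditions behind a free energy are an ideal gas at 1 atm for each molecule, and 298.15 K; a product that is one molecule has less free motion than the two reactants had, and only the free energy counts that loss of entropy.

In electronic energy the methoxycarbonyl member shows a reaction energy of -48.4 kcal/mol, the methyl member one of -50.4 kcal/mol: a difference of 2.0 kcal/mol, and the methyl member lies lower.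

In free energy the reaction energy of the methoxycarbonyl member is -29.7 kcal/mol and that of the methyl member -31.1 kcal/mol: the methyl member is lower in reaction energy by 1.4 kcal/mol.

The difference, the methyl member's reaction energy less the methoxycarbonyl member's, is what a formal exchange would cost or give: the methyl member's reaction forwards together with the methoxycarbonyl member's backwards.

On going from electronic energy to free energy the reaction energy of the methoxycarbonyl member shifts by +18.7 kcal/mol, the one of the methyl member by +19.3 kcal/mol; the difference between the two changes by 0.6 kcal/mol, from -2.0 kcal/mol to -1.4 kcal/mol.

For this class the count runs over 289 pairs, which draw on 214 reactions: by size, reaction energies shift by 19.2 kcal/mol in the median and differences change by 0.6 kcal/mol; eight in ten differences change by no more than 1.0 kcal/mol; for the 224 pairs that can be ranked in electronic energy, the ranking in free energy is the same in 208, reversed in none and too close to call in 16; this pair was itself counted.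

Given a further pair from this class, estimate the difference in free energy by the one in electronic energy; eight times out of ten the two lie within 1.0 kcal/mol; in 208 of the 224 ranked pairs the lower member stays the same; for a single reaction energy the median shift is 19.2 kcal/mol, two times the difference's 0.6 kcal/mol or more; the accuracy of the harmonic treatment is not what these counts test.

This pair: a change of 0.6 kcal/mol in the difference, within the 1.0 kcal/mol that covers eight pairs in ten; and the methyl member keeps the lower reaction energy from electronic energy to free energy.

How often such an estimate holds was counted on some computed cases of the class; for further cases it may hold less often.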